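`FC(F)(F)c1ccc([CH2:11]/[CH:1]=[CH:4]\[CH:2]=[CH:9]/[CH:7]=[CH2:8])cc1`

Start with the two ends of the chain. One end, C8, is a bare methylene carbon, double-bonded to C7, and it carries no group. The other end, C11, is a saturated carbon holding two hydrogens, one of them H11, and it also holds the group that changes from member to member. Between the ends stand C1, C4, C2, C9 and C7, which makes a chain of seven carbons with three double bonds as drawn.

Every member makes the same move, and the 4-(trifluoromethyl)phenyl member can stand for them all: `FC(F)(F)c1ccc([CH2:11]/[CH:1]=[CH:4]\[CH:2]=[CH:9]/[CH:7]=[CH2:8])cc1>>FC(F)(F)c1ccc(/[CH:11]=[CH:1]/[CH:4]=[CH:2]\[CH:9]=[CH:7]/[CH3:8])cc1`. H11 goes from one end of the chain to the other: H11-C8 forms and H11-C11 breaks. The double bonds shift one place along the chain: C11-C1, C4-C2 and C9-C7 each rises to a double bond, and C1-C4, C2-C9 and C7-C8 each drops to a single bond. The varied group therefore sits right on the carbon that gives up the hydrogen, at the opposite end from the carbon that takes it up.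

The seven members are the 4-(trifluoromethyl)phenyl, fluoro, tert-butyl, 4-nitrophenyl, 4-cyanophenyl, trifluoromethyl and 4-chlorophenyl members. As drawn, they fall into three sets by the atom bound to C11. In the 4-(trifluoromethyl)phenyl, 4-nitrophenyl, 4-cyanophenyl and 4-chlorophenyl members, that atom is a carbon of a benzene ring, and the changing substituent stands on the ring carbon opposite that link. In the fluoro member, `C=C/C=C\C=C/CF`, it is fluorine itself. In the tert-butyl and trifluoromethyl members it is a saturated carbon, carrying three methyl groups in `C=C/C=C\C=C/CC(C)(C)C` and three fluorines in `C=C/C=C\C=C/CC(F)(F)F`.

The product side matters too. C11 ends up as a double-bond carbon, and the group then sits directly on the new C11-C1 double bond. In the four benzene-ring members, that ring is joined straight to the run of three double bonds.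

Two questions are open. How high is the climb for each group on C11? And what changes from member to member along with that climb?

For the energies, barriers are counted from the reactant at its lowest located minimum; unless something else is named they are given in electronic energy, in the gas phase, at ωB97M-V/def2-TZVP//B3LYP-D3(BJ)/def2-SVP. Begin with the four benzene-ring members: the lowest barriers in electronic energy above the reactant at its lowest located minimum at ωB97M-V/def2-TZVP//B3LYP-D3(BJ)/def2-SVP in the gas phase in the series are about the same: 24.9 kcal/mol for the 4-cyanophenyl member, 24.9 kcal/mol for the 4-nitrophenyl member, 25.0 kcal/mol for the 4-(trifluoromethyl)phenyl member and 25.1 kcal/mol for the 4-chlorophenyl member. With fluorine on C11, the calculation has a barrier of 26.5 kcal/mol in electronic energy above the reactant at its lowest located minimum at ωB97M-V/def2-TZVP//B3LYP-D3(BJ)/def2-SVP in the gas phase for the fluoro member. Of the two members with a saturated carbon on C11, one comes out at a barrier of 27.5 kcal/mol in electronic energy above the reactant at its lowest located minimum at ωB97M-V/def2-TZVP//B3LYP-D3(BJ)/def2-SVP in the gas phase for the tert-butyl member. The other stands at a barrier of 28.1 kcal/mol in electronic energy above the reactant at its lowest located minimum at ωB97M-V/def2-TZVP//B3LYP-D3(BJ)/def2-SVP in the gas phase for the trifluoromethyl member. Between them the seven members span a range of 3.2 kcal/mol between the lowest and the highest value of the barrier in electronic energy above the reactant at its lowest located minimum at ωB97M-V/def2-TZVP//B3LYP-D3(BJ)/def2-SVP in the gas phase in the series.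

Where is the hydrogen at the top of the climb? For this question, bond orders are Wiberg bond orders in the IAO basis, at B3LYP-D3(BJ)/def2-SVP. In the calculation, the transition state is central in all seven members. Take a benzene-ring case: H11-C8 has made 44% of its change in bond order at the transition state of the 4-(trifluoromethyl)phenyl member, and H11-C11 has made 48% of its change in bond order. H11-C11 and H11-C8 are about equally far along at the transition state of the 4-(trifluoromethyl)phenyl member. With the saturated carbon and its three fluorines on C11, the two forming and breaking bonds have made 50% of their change in bond order on average at the transition state of the trifluoromethyl member.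

And the distance from H11 to C8 at that point? The optimised structures have H11-C8 at 1.41 Å at the transition state of the 4-(trifluoromethyl)phenyl member, H11-C8 at 1.38 Å at the transition state of the tert-butyl member and H11-C8 at 1.36 Å at the transition state of the trifluoromethyl member.

Now the reaction energies. In rising order of the reaction energy in electronic energy between the separate, relaxed molecules of the two sides at ωB97M-V/def2-TZVP//B3LYP-D3(BJ)/def2-SVP in the gas phase: the 4-chlorophenyl member, -4.7 kcal/mol, and the 4-cyanophenyl member, -4.7 kcal/mol, and the 4-(trifluoromethyl)phenyl member, -4.6 kcal/mol, and the 4-nitrophenyl member, -4.6 kcal/mol, and the fluoro member, -4.4 kcal/mol, about the same; the tert-butyl member, -1.9 kcal/mol; the trifluoromethyl member, -0.2 kcal/mol.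

Does the reaction energy go along with the barrier here?

Among the seven members, in every pair that differs in both, the lower barrier in electronic energy above the reactant at its lowest located minimum at ωB97M-V/def2-TZVP//B3LYP-D3(BJ)/def2-SVP in the gas phase goes with the lower reaction energy between the separate, relaxed molecules of the two sides; in four further pairs the barrier differs though the reaction energy does not.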